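In the reaction `N[c:9]1[nH][cH:8][c:4](O)[cH:1]1>>N[C:9]12N[CH:8]1[C:4](O)=[CH:1]2`, an amino group sits on C9 and a hydroxyl group on C4, while C8 and C1 each carry one hydrogen. The steps classed with this one are steps that start from one molecule, taken from two public data sets and computed anew; they share one pattern of bonds with it: a carbon-carbon bond forms, an aromatic carbon-carbon bond becomes a double bond, two aromatic carbon-carbon bonds become single bonds and two aromatic carbon-nitrogen bonds become single bonds. Of a structure only the changing bonds, and which of them have an atom in common, decide on membership; 9 non-hydrogen atoms is the largest member's size.

What is the starting molecule? `N[c:9]1[cH:1][c:4](O)[cH:8][nH]1` is a five-membered ring of four carbons and one nitrogen, and that nitrogen bears a hydrogen. The ring nitrogen stands between C9 and C8. C1 stands between C9 and C4, and C4 is joined to C8.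

Which bonds change? C9 and C8, the two carbons on either side of the ring nitrogen, become bonded to each other: C9-C8 forms across the ring. C4-C8 drops to a single bond, C9-C1 drops to a single bond, and C4-C1 rises to a double bond.

What is new in the product? `N[C:9]12[CH:1]=[C:4](O)[CH:8]1N2` has two fused rings that share the new bond: a three-membered ring holding the nitrogen and a four-membered ring of carbons. C9 now bears the amino group, the ring nitrogen, C8 and C1, all by single bonds. C8 now bears its hydrogen, the ring nitrogen, C4 and C9. C4, with its hydroxyl group, and C1, with its hydrogen, are the two ends of the double bond.

One level throughout, B3LYP-D3(BJ)/def2-SVP, gas phase, geometries and harmonic frequencies included; in this class one molecule passes through the saddle point; each barrier is taken from the minimum at the reactant end of the path. Vibrations keep half a quantum each even at absolute zero: the zero-point energy; its change on the way to the saddle point goes into the barrier. In electronic energy the barrier is 84.4 kcal/mol, with zero-point energy 82.5 kcal/mol: this step's correction comes to -1.9 kcal/mol. -2.4 kcal/mol is the median correction over 58 of the class's steps, and -2.9 kcal/mol to -1.6 kcal/mol holds four in five of them; the step told here lies inside that range. With only the electronic barrier of a further step in hand: take off 2.4 kcal/mol, keep 0.8 kcal/mol as margin; at least four of five counted steps lay inside. Applied here the rule yields 82.0 kcal/mol, the calculation 82.5 kcal/mol; that leaves 0.5 kcal/mol, which is inside the margin.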